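`CCC[C:2](=O)[O:9]/[CH:3]=[CH:4]\[C:8](C)=[O:6]>>CCC[C:2](=O)[O:6]/[C:8](C)=[CH:4]\[CH:3]=[O:9]`

`C[C:8](=[O:6])/[CH:4]=[CH:3]\[O:9][CH:2]=O>>C/[C:8]([O:6][CH:2]=O)=[CH:4]/[CH:3]=[O:9]`

The two reactions shown share their class: either one, taken from left to right as drawn, is a 1,5-shift of an acyl group between the two oxygens of an enol ester of a 1,3-dicarbonyl compound.

The single change between the two structures is the group on C2: a propyl group in the propyl member, a hydrogen atom in the hydrogen member. On the left-hand side of each reaction stands an enol ester whose acyl carbon C2 is bonded to O9; O9 sits on C3, a double bond joins C3 to C4, and C4 is bonded to C8, the carbon of a methyl ketone with O6 as its carbonyl oxygen. On the right-hand side stands an enol ester as well, now with the acyl group on O6 and with an aldehyde at the other end, O9 being its carbonyl oxygen. In both members, O6-C2 forms and O9-C2 breaks. C8-C4 rises to a double bond and C3-O9 rises to a double bond, while O6-C8 drops to a single bond and C4-C3 drops to a single bond. The changed group sits on C2 itself on each side of each reaction, directly on an atom whose bonds change.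

The four reaction energies are computed at B3LYP-D3(BJ)/def2-SVP for the gas phase; the same structures, optimised at B3LYP-D3(BJ)/def2-SVP, are used for both kinds of energy, and the harmonic frequencies come from that level; lower means more negative or less positive, and a lower member is named only where the two differ by more than 1.0 kcal/mol; right-hand side less left-hand side, taken between the reactant and the product, each at its lowest located minimum: that is either member's reaction energy; zero-point correction means adding, for each molecule, the energy that its harmonic vibrations keep at absolute zero. The propyl member's reaction energy in electronic energy amounts to 1.6 kcal/mol, the hydrogen member's to 2.7 kcal/mol; the difference comes to 1.1 kcal/mol, and the lower value belongs to the propyl member. For the reaction energy in the zero-point-corrected energy the calculation returns 1.0 kcal/mol for the propyl member and 2.3 kcal/mol for the hydrogen member; the difference comes to 1.3 kcal/mol, and the lower value belongs to the propyl member. The hydrogen member's reaction energy less the propyl member's equals the energy of an exchange on paper, in which the hydrogen member's reaction runs forwards and the propyl member's backwards. On going from electronic energy to the zero-point-corrected energy the reaction energy of the propyl member shifts by -0.6 kcal/mol, the one of the hydrogen member by -0.4 kcal/mol; the difference reads +1.1 kcal/mol in electronic energy and +1.3 kcal/mol in the zero-point-corrected energy and so changes by 0.2 kcal/mol. The count for this class covers 294 pairs built from 224 reactions: one reaction energy shifts by 0.3 kcal/mol and a pair's difference by 0.1 kcal/mol (median sizes); in eight pairs out of ten the difference changes by 0.3 kcal/mol at most; for the 76 pairs that can be ranked in electronic energy, the ranking in the zero-point-corrected energy is the same in 69, reversed in none and too close to call in 7; that count includes this pair. Given a further pair from this class, the difference in the zero-point-corrected energy can be put equal to the one in electronic energy, a rule that is off by 0.3 kcal/mol or less eight times out of ten; the ranking is kept in 69 of 76 ranked pairs; single reaction energies are shifted at least twice as much, 0.3 kcal/mol against 0.1 kcal/mol in the median; the counts compare one setting with the other and give no verdict on the harmonic treatment. Carried over unchanged, this pair's difference would be off by 0.2 kcal/mol, within the 0.3 kcal/mol allowed; the ranking is the same both times: the propyl member lies lower in electronic energy and in the zero-point-corrected energy.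

How often such an estimate holds was counted on some computed cases of the class; for further cases it may hold less often.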